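`N#CC[N:8]=[N+:9]=[N-:3].CC(C)(C)[CH:1]=[CH2:6]>>CC(C)(C)[C@H:1]1[N:8](CC#N)[N:9]=[N:3][CH2:6]1`

`N#CC[N:8]=[N+:9]=[N-:3].CC(C)C[CH:1]=[CH2:6]>>CC(C)C[C@H:1]1[N:8](CC#N)[N:9]=[N:3][CH2:6]1`

The pair shown is made of two reactions of a single class: from left to right as drawn, a 1,3-dipolar cycloaddition of an azide to an alkene each time.

The single change between the two structures is the group on C1: a tert-butyl group in the tert-butyl member, an isobutyl group in the isobutyl member. On the left-hand side of each reaction stand two molecules: an azide with a cyanomethyl group on N8, and a terminal alkene whose double bond joins C1 to the methylene end, C6. On the right-hand side stands one molecule, built around a five-membered ring of C1, N8, N9, N3 and C6. For both members, that ring contains two bonds missing on the left: N8-C1 forms and N3-C6 forms. C1-C6 drops to a single bond, and so does N8-N9. The formal charges on N9 and N3 are gone from the right-hand side. The changed group sits directly on C1, an atom whose bonds change, on both sides of each reaction. In the tert-butyl member, the carbon bearing three methyl groups is bonded to C1. In the isobutyl member, a methylene carbon is bonded to C1, and that methylene separates C1 from the carbon bearing two methyl groups.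

A reaction energy is, for both members, the difference between the separate, relaxed molecules of the two sides, left-hand side subtracted from right-hand side; a difference of 1.0 kcal/mol or less is too close to call; above that, the lower reaction energy is the more negative or less positive one; at neither level is a structure relaxed again: reactants and products stand as optimised at B3LYP-D3(BJ)/def2-SVP; the reaction energies compared are electronic ones, for the gas phase.

The tert-butyl member has a reaction energy of -23.6 kcal/mol at B3LYP/def2-SVP, the isobutyl member one of -24.9 kcal/mol; the difference comes to 1.3 kcal/mol, and the lower value belongs to the isobutyl member.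

At B3LYP-D3(BJ)/def2-SVP the reaction energy of the tert-butyl member is -32.1 kcal/mol and that of the isobutyl member -31.9 kcal/mol: too close to call, the difference being 0.2 kcal/mol.

The difference, the isobutyl member's reaction energy less the tert-butyl member's, is itself a reaction energy: that of a formal exchange, the isobutyl member's reaction run forwards and the tert-butyl member's run backwards.

On going from B3LYP/def2-SVP to B3LYP-D3(BJ)/def2-SVP the reaction energy of the tert-butyl member shifts by -8.5 kcal/mol, the one of the isobutyl member by -7.0 kcal/mol; the difference reads -1.3 kcal/mol at B3LYP/def2-SVP and +0.2 kcal/mol at B3LYP-D3(BJ)/def2-SVP and so changes by 1.5 kcal/mol.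

Within the class (490 counted pairs from 505 reactions), a reaction energy shifts by 7.2 kcal/mol in the median, a difference by 0.7 kcal/mol (sizes only); eight in ten differences change by 1.2 kcal/mol at most; 353 pairs can be ranked at B3LYP/def2-SVP, and at B3LYP-D3(BJ)/def2-SVP the ranking is unchanged in 310, reversed in none and lost, as too close, in 43; this pair was itself counted.

Looking ahead to the next pair of this class, take the difference as it stands at B3LYP/def2-SVP and use that value at B3LYP-D3(BJ)/def2-SVP: eight pairs out of ten stay within 1.2 kcal/mol; the lower member stays the lower in 310 of 353 pairs that can be ranked; the 0.7 kcal/mol of a difference compares with 7.2 kcal/mol for a reaction energy on its own: at least double; the 1.2 kcal/mol reflects how the differences scatter, not how accurate either level is.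

This pair: a change of 1.5 kcal/mol in the difference, outside the 1.2 kcal/mol that covers eight pairs in ten; the ranking that can be given at B3LYP/def2-SVP, with the isobutyl member lower, is too close to call at B3LYP-D3(BJ)/def2-SVP.

How often such an estimate holds was counted on some computed cases of the class; for further cases it may hold less often.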